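`CO[C:1](=O)[C@:5]1(C)[CH:6]=[CH:3][C:2](C2CCC2)=[CH:9]1>>CO[C:1](=O)[C@@H:9]1[C:5](C)=[CH:6][CH:3]=[C:2]1C1CCC1`

`CO[C:1](=O)[C@@:5]1(C)[CH:6]=[CH:3][C:2](c2cc(F)cc(F)c2)=[CH:9]1>>CO[C:1](=O)[C@H:9]1[C:5](C)=[CH:6][CH:3]=[C:2]1c1cc(F)cc(F)c1`

Each of the two reactions drawn here, read from left to right, is a [1,5]-sigmatropic shift of an acyl group around a cyclopentadiene ring.

The single change between the two structures is the group on C2: the cyclobutyl member carries a saturated four-membered carbocycle there, joined through one of its ring carbons, and the 3,5-difluorophenyl member carries a benzene ring with fluorine on both meta positions. Each reactant has a five-carbon ring; going round it: C5, C6, C3, C2, C9. C5 is the one saturated ring carbon and bears a methyl group and a methyl ester, whose carbonyl carbon is C1. C6 and C3 each bear one hydrogen and share a double bond. C2 and C9 share the other double bond, and C9 bears one hydrogen.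

Same bond changes in both members: the ester group travels from C5 to its ring neighbour C9, so C1-C9 forms and C1-C5 breaks. The ring's double bonds reorganise with it. C5-C6 rises to a double bond and C2-C3 rises to a double bond, while C9-C2 drops to a single bond and C3-C6 drops to a single bond.

Worth keeping straight: C2 is in neither C1-C9 nor C1-C5. It is bonded to C9, the atom that gains the ester, so the changed group sits next to an atom that gains a bond.

Each product is again a cyclopentadiene, with C9 now the saturated ring carbon, holding the ester and one hydrogen; the methyl group stays on C5 and the changed group on C2.

At 1.0 kcal/mol or less a gap counts as too close to call; either member's barrier starts from the reactant at its lowest located minimum; each structure is optimised at B3LYP-D3(BJ)/def2-SVP, and the harmonic frequencies are computed on it at the same level; the barriers are told at B3LYP-D3(BJ)/def2-SVP, in the gas phase, all of them; 298.15 K and 1 atm, ideal gas, are the conditions of the free energies.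

In electronic energy one finds a barrier of 27.7 kcal/mol for the cyclobutyl member and of 26.5 kcal/mol for the 3,5-difluorophenyl member: the 3,5-difluorophenyl member has the lower one, by 1.2 kcal/mol.

The cyclobutyl member comes to a barrier of 27.1 kcal/mol in free energy, the 3,5-difluorophenyl member to one of 27.1 kcal/mol; no gap shows to the tenth: too close to call.

From electronic energy to free energy the cyclobutyl member's barrier moves by -0.6 kcal/mol and the 3,5-difluorophenyl member's by +0.6 kcal/mol; taken as the 3,5-difluorophenyl member's barrier less the cyclobutyl member's, the gap is -1.2 kcal/mol in electronic energy and 0.0 kcal/mol in free energy, a move of 1.2 kcal/mol.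

With 155 pairs of 129 reactions of this class counted, a gap moves by 0.5 kcal/mol in the median where a barrier moves by 0.6 kcal/mol (sizes alone), and by 1.0 kcal/mol or less in eight pairs of ten; 65 of the pairs have a gap that is called in electronic energy: in free energy the order is kept in 55 of these, turned round in none and too close to call in 10; the count holds this pair too.

With a further pair of the class in view, the gap in electronic energy stands for the gap in free energy, give or take 1.0 kcal/mol in eight cases of ten; a single barrier moves further, though by less than twice as much: 0.6 kcal/mol in the median against 0.5 kcal/mol; these numbers leave aside how near the harmonic treatment comes to the truth.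

This pair's gap moves by 1.2 kcal/mol, beyond the 1.0 kcal/mol that eight of ten keep; the 3,5-difluorophenyl member has the lower barrier in electronic energy; in free energy the two are too close to call.

How often such an estimate holds was counted on some computed cases of the class; for further cases it may hold less often.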